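The first thought on seeing this step goes to the small molecule that leaves: `O=[S@@:7]1[O:9][CH2:4][CH:3]=[CH:2][C@H:1]1c1ccc(F)cc1>>O=[S:7]=[O:9].Fc1ccc(/[CH:1]=[CH:2]\[CH:3]=[CH2:4])cc1`. As drawn, from left to right, this step is a retro-hetero-Diels-Alder loss of sulfur dioxide from a sultine to a diene.

The ring as drawn has six atoms: S7, O9, C4, C3, C2 and C1. S7 stands between C1 and O9 and carries a second oxygen outside the ring. C1 carries the fluorophenyl group, C4 is a methylene carbon bound to O9, and C2 and C3 share the double bond of the ring. C1-S7 and C4-O9 are the two bonds that break. C1-C2 rises to a double bond, C3-C4 rises to a double bond, and C2-C3 drops to a single bond. O9-S7 gains double-bond character, and S7 leaves with both its oxygens as sulfur dioxide.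

The forecaster reasoned that sulfur dioxide is a very stable small molecule. It expected the loss of that molecule to release a great deal of energy. The forecaster judged that C1-S7 would be long and weak by nature. It expected the fluorophenyl group on C1 to ease any radical or cationic character at that carbon, so that this bond should stretch the most. C4-O9 should be shorter and stronger, and it should stretch less at the transition state. The forecaster guessed a value for the barrier in electronic energy without any thermal correction. The forecaster concluded that the transition state would be early, given the energy released and the limited stretch of both bonds.

In the calculation the saddle point has a single imaginary frequency of 402i cm-1, and the path has a single stage. At that saddle point the reacting atoms form a ring of six atoms, endo in shape. How stretched are the two breaking bonds there? The optimised reactant has C1-S7 measuring 1.89 Å at the reactant end of the path, and the saddle point has C1-S7 measuring 2.39 Å at the transition state. The forecast of 2.60 Å for C1-S7 was 0.21 Å too long. On the oxygen side of the ring, the path starts with C4-O9 measuring 1.43 Å at the reactant end of the path and arrives at C4-O9 measuring 1.91 Å at the transition state. The forecast of 1.95 Å for C4-O9 was 0.04 Å too long, which counts as a hit.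

How far have the bonds come at the saddle point? The charges are IAO charges and the bond orders are of Wiberg's kind, in the IAO basis, at B3LYP-D3(BJ)/def2-SVP. For the two breaking bonds, the bond order of C4-O9 at the transition state, 0.44, is larger than that of C1-S7, 0.34. The carbon chain of the ring shows C1-C2 with a bond order of 1.34 at the transition state, C3-C4 with a bond order of 1.37 and C2-C3 with a bond order of 1.48. The sulfur-oxygen bond within the ring has O9-S7 with a bond order of 1.10. In the imaginary mode, C1-S7 makes up 18% of the stretching of the two breaking bonds in the imaginary mode, and C4-O9 makes up 82% of the stretching of the two breaking bonds in the imaginary mode. The saddle point has a synchronicity of 0.94 at the transition state. Measured along the bond orders, C1-S7 has covered 60% of the way to its product bond order at the transition state, and C4-O9 has covered 54% of the way to its product bond order. On average the two breaking bonds stand at 57% of their change in bond order. The blind forecast that the transition state would be early does not hold: the transition state is central.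

How high is the climb, then? Barriers are counted from the reactant at its lowest located minimum; unless something else is named they are given in electronic energy, in the gas phase, at ωB97M-V/def2-TZVP//B3LYP-D3(BJ)/def2-SVP. For the surroundings, going from the gas phase to the SMD (solvation model based on density) continuum model of acetonitrile at B3LYP-D3(BJ)/def2-SVP, in electronic energy, moves the barrier, counted from the reactant at its lowest located minimum, by 0.2 kcal/mol, which counts as about the same. Likewise, going from the gas phase to the SMD (solvation model based on density) continuum model of toluene at B3LYP-D3(BJ)/def2-SVP, in electronic energy, moves the barrier, counted from the reactant at its lowest located minimum, by 0.2 kcal/mol, which counts as about the same. For the whole step the calculation arrives at an 8.6 kcal/mol reaction energy in electronic energy between the separate, relaxed molecules of the two sides at ωB97M-V/def2-TZVP//B3LYP-D3(BJ)/def2-SVP in the gas phase. At this level the step is uphill in electronic energy, so the forecast that it would release a great deal of energy does not hold. Across the functionals and basis sets, keeping the structures of the saddle point and of the minima on both sides as B3LYP-D3(BJ)/def2-SVP gave them, the barrier in electronic energy above the reactant at its lowest located minimum in the gas phase is 22.7 kcal/mol at B3LYP-D3(BJ)/def2-SVP, 28.4 kcal/mol at M06-2X/def2-TZVP, 28.3 kcal/mol at PBE0-D3(BJ)/def2-SVP, 24.5 kcal/mol at PBE0-D3(BJ)/def2-TZVP and 28.7 kcal/mol at ωB97M-V/def2-TZVP. The blind forecast of 25.0 kcal/mol for the barrier in electronic energy above the reactant at its lowest located minimum at ωB97M-V/def2-TZVP//B3LYP-D3(BJ)/def2-SVP in the gas phase was 3.7 kcal/mol too low.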